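A dimethoxymethyl group sits next to a reacting atom in `COC(OC)[C@H]1C[C@@H:9]2[N:1]=[N:6][C@H:3]1[CH:2]=[N:8]2>>COC(OC)[C@H]1C[CH:9]=[N:8][CH:2]=[CH:3]1.[N:6]#[N:1]`: it stands on the ring carbon bonded to C3. As drawn, from left to right, this step is a retro-Diels-Alder loss of dinitrogen from the bicyclic adduct of an azine and an alkene.

What does the reactant hold between its two bridgeheads? C3 and C9 are those bridgeheads, and three bridges of two atoms each join them. One bridge is N1 and N6, joined by a double bond. A second is C2 and N8, also joined by a double bond, with C2 on C3 and N8 on C9. The third is the carbon with the dimethoxymethyl group and a methylene group, which stands on C9. C3, C9 and C2 each bear one hydrogen.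

Which bonds change? C3-N6 breaks and N1-C9 breaks. N6-N1 rises to a triple bond, and N1 and N6 leave as dinitrogen, `N#N`. N8-C2 drops to a single bond. C3-C2 rises to a double bond, and C9-N8 rises to a double bond.

What is new in the other product? This product, `COC(OC)[C@H]1C[CH:9]=[N:8][CH:2]=[CH:3]1`, is a six-membered ring with one nitrogen, N8. C3 now bears one hydrogen and no nitrogen.

Electronic energies in the gas phase, barriers from the reactant at its lowest located minimum; both levels on geometries from B3LYP-D3(BJ)/def2-SVP.

+0.4 kcal/mol: by so much this step's barrier moves from B3LYP/def2-SVP, 7.2 kcal/mol, to B3LYP-D3(BJ)/def2-SVP, 7.6 kcal/mol. Of its class 376 steps are computed alike: for them that move has a median of +0.3 kcal/mol, and eight of ten lie between +0.1 kcal/mol and +0.6 kcal/mol: this step lies inside that span. The class's median move is small, +0.3 kcal/mol, so it is the allowance that counts; for a next step computed alike expect the barrier at B3LYP-D3(BJ)/def2-SVP within 0.3 kcal/mol of its barrier at B3LYP/def2-SVP plus the class's median: the sum lay that near in eight of ten or more of the steps counted. If nothing is added, this step's barrier at B3LYP/def2-SVP is 0.4 kcal/mol off the one at B3LYP-D3(BJ)/def2-SVP; adding the median gives 7.5 kcal/mol and leaves 0.1 kcal/mol: within the allowance. None of the 376 steps counted is this step.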